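I start from the drawing: `[CH:4]#[N+:7][CH2-:3].C[C:2](C)=[CH:5][N+](=O)[O-]>>C[C:2]1(C)[CH2:3][N:7]=[CH:4][C@H:5]1[N+](=O)[O-]`. Two bonds have to be made, C4-C5 and C3-C2. None of the drawn bonds breaks. C5-C2 drops to a single bond, and C4-N7 drops from a triple to a double bond.

I read the atoms. C4 is the terminal carbon with its hydrogen, joined to N7. C3 is the methylene end, also on N7, and it carries the formal negative charge. N7 carries the positive one. In the other molecule, C5 bears the nitro group and C2 bears the two methyl groups. So C4 goes to the carbon with the nitro group, and C3 goes to the carbon with the methyl groups. I count the product ring: C2, C3, N7, C4, C5. Five atoms.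

The step drawn here, read from left to right, is a 1,3-dipolar cycloaddition of a nitrile ylide to an alkene.

Now the level. The saddle point and the minima on both sides were optimised at B3LYP-D3(BJ)/def2-SVP in gas phase. Every other level is a single point on those geometries. I fix the convention before any energy: unless something else is named, an energy here is an electronic energy at B3LYP-D3(BJ)/def2-SVP in the gas phase and a barrier is counted from the separated molecules.

How high is the barrier? What do the other levels give for this same saddle point? How far does each stand from the level of the geometry?

I begin where the geometry was found. The calculation gives a 3.8 kcal/mol barrier above the separated molecules, in electronic energy at B3LYP-D3(BJ)/def2-SVP in the gas phase. The first single point comes to a 10.1 kcal/mol barrier above the separated molecules, in electronic energy at B3LYP/6-31G(d)//B3LYP-D3(BJ)/def2-SVP in the gas phase. For the second single point, I have a 2.5 kcal/mol barrier above the separated molecules, in electronic energy at B3LYP-D3(BJ)/6-31G(d)//B3LYP-D3(BJ)/def2-SVP in the gas phase. Computed as the third single point, the step has a 6.3 kcal/mol barrier above the separated molecules, in electronic energy at ωB97X-D/6-311+G(d,p)//B3LYP-D3(BJ)/def2-SVP in the gas phase.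

Now the two ends of the path. What does the reaction energy come to, level by level? I keep the same order. I begin with a reaction energy of -67.1 kcal/mol between the separate, relaxed molecules of the two sides, in electronic energy at B3LYP-D3(BJ)/def2-SVP in the gas phase. Next I write down a reaction energy of -62.1 kcal/mol between the separate, relaxed molecules of the two sides, in electronic energy at B3LYP/6-31G(d)//B3LYP-D3(BJ)/def2-SVP in the gas phase. Then comes a reaction energy of -69.9 kcal/mol between the separate, relaxed molecules of the two sides, in electronic energy at B3LYP-D3(BJ)/6-31G(d)//B3LYP-D3(BJ)/def2-SVP in the gas phase. The last single point gives a reaction energy of -74.7 kcal/mol between the separate, relaxed molecules of the two sides, in electronic energy at ωB97X-D/6-311+G(d,p)//B3LYP-D3(BJ)/def2-SVP in the gas phase.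

Back to the saddle point, and to the shifts against the level of the geometry. I go through the three single points in turn. For the first, in electronic energy in the gas phase, the change from B3LYP-D3(BJ)/def2-SVP to B3LYP/6-31G(d)//B3LYP-D3(BJ)/def2-SVP raises the barrier, counted from the separated molecules, by 6.3 kcal/mol. For the second, in electronic energy in the gas phase, the change from B3LYP-D3(BJ)/def2-SVP to B3LYP-D3(BJ)/6-31G(d)//B3LYP-D3(BJ)/def2-SVP lowers the barrier, counted from the separated molecules, by 1.3 kcal/mol. And for the third, in electronic energy in the gas phase, the change from B3LYP-D3(BJ)/def2-SVP to ωB97X-D/6-311+G(d,p)//B3LYP-D3(BJ)/def2-SVP raises the barrier, counted from the separated molecules, by 2.5 kcal/mol.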